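Start with what is drawn. The diene is `CC(=O)O/[CH:9]=[CH:6]/[CH:7]=[CH2:4]`: C9 carries the ester oxygen, C6 and C7 are the inner carbons with one hydrogen each, and C4 is a bare methylene end. The alkyne is `C[C:5]#[C:8]C#N`: C8 carries the cyano group, C5 carries the methyl group, and a triple bond joins the two. The two ends of the diene differ and so do the two ends of the alkyne, so there are two ways to line the partners up.

The meta path is `CC(=O)O/[CH:9]=[CH:6]/[CH:7]=[CH2:4].C[C:5]#[C:8]C#N>>CC(=O)O[C@@H:9]1[CH:6]=[CH:7][CH2:4][C:8](C#N)=[C:5]1C`, where C4-C8 and C9-C5 form. The ortho path is `CC(=O)O/[CH:9]=[CH:6]/[CH:7]=[CH2:4].C[C:5]#[C:8]C#N>>CC(=O)O[C@H:9]1[CH:6]=[CH:7][CH2:4][C:5](C)=[C:8]1C#N`, where C4-C5 and C9-C8 form. On either path two bonds form, C7-C6 rises to a double bond, and C4-C7 and C6-C9 drop to a single bond. Each product is a six-membered ring with the two alkyne carbons joined by a double bond. The products differ in what stands beside C9: in the meta product the neighbour is C5 with its methyl group, and in the ortho product the neighbour is C8 with its cyano group.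

The forecaster reasoned that electron density flowing from the diene into the alkyne would govern the reaction. It reasoned that the ester oxygen on C9 would push density along the chain and leave C4 as the most nucleophilic carbon. It argued that the cyano group would make C5 the most electrophilic carbon of the alkyne. The forecaster expected that joining C4 to C5 would be the best-matched pairing, with C9 closing onto C8. The forecaster judged that the meta pairing would be mismatched and less stabilized by charge transfer. The forecaster expected that the ortho path would have the lower barrier, and it guessed a gap from one donor on the diene facing one acceptor on the alkyne.

The setting, unless another is named: electronic energy, ωB97M-V/def2-TZVP//B3LYP-D3(BJ)/def2-SVP, the gas phase, with a barrier measured from the separated molecules. The blind forecast that the ortho path would have the lower barrier holds: the barrier in electronic energy above the separated molecules at ωB97M-V/def2-TZVP//B3LYP-D3(BJ)/def2-SVP in the gas phase on the ortho path, 19.0 kcal/mol, is lower than that on the meta path, 21.2 kcal/mol. On the size of the gap, the blind forecast of 2.5 kcal/mol for the gap by which the ortho path would lie below the other, both barriers taken in electronic energy above the separated molecules at ωB97M-V/def2-TZVP//B3LYP-D3(BJ)/def2-SVP in the gas phase, came out 0.3 kcal/mol too large, which counts as a hit.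

Now the saddle points, path by path. By bond order is meant the Wiberg bond order in the IAO basis, at B3LYP-D3(BJ)/def2-SVP. On the meta path the pair to watch is C4-C8 and C9-C5. C4-C8 at the meta transition state, 2.29 Å, and C9-C5, 2.30 Å, are about the same. In bond order, C4-C8 stands at 28% of its change in bond order at the meta transition state, and C9-C5 stands at 28% of its change in bond order. At the meta transition state, C9-C5 and C4-C8 are about equally far along.

The ortho pair is C4-C5 and C9-C8. C4-C5 at the ortho transition state, 2.11 Å, is shorter than C9-C8, 2.57 Å. In bond order, C4-C5 stands at 38% of its change in bond order at the ortho transition state, and C9-C8 stands at 17% of its change in bond order. At the ortho transition state, C4-C5 is further along than C9-C8.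

How far along the path do the two saddle points stand? The transition state is early in both paths.

Now the two paths side by side. The ortho path is favoured over the meta path, of the paths computed, and the barrier in electronic energy above the separated molecules at ωB97M-V/def2-TZVP//B3LYP-D3(BJ)/def2-SVP in the gas phase of the meta path lies 2.2 kcal/mol above that of the ortho path.

And the two products, a ring on each side? The reaction energy in electronic energy between the separate, relaxed molecules of the two sides at ωB97M-V/def2-TZVP//B3LYP-D3(BJ)/def2-SVP in the gas phase on the ortho path, -63.5 kcal/mol, and that on the meta path, -63.1 kcal/mol, are about the same.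

One more pair of barriers closes these notes. The barrier in electronic energy above the separated molecules at B3LYP-D3(BJ)/def2-SVP in the gas phase on the ortho path, 12.0 kcal/mol, is lower than that on the meta path, 15.9 kcal/mol.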